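`CO[c:7]1o[cH:9][cH:1][cH:3]1.FC(F)[CH:5]=[O:8]`

Look at what sits on the reacting atoms. The ring partner in all four reactions is the furan `COc1ccco1`, labelled `CO[c:7]1o[cH:9][cH:1][cH:3]1`. Its C7 carries a methoxy group and the ring oxygen. Its C9 lies on the other side of that ring oxygen and carries a plain hydrogen. The other partner is an aldehyde, with its carbon C5 and its oxygen O8. For the difluoromethyl member the whole change is drawn as `CO[c:7]1o[cH:9][cH:1][cH:3]1.FC(F)[CH:5]=[O:8]>>CO[C@:7]12O[C@H:9]([CH:1]=[CH:3]1)[C@@H:5](C(F)F)[O:8]2`.

Two bonds form, C9-C5 and C7-O8, and the reacting atoms make a ring of six at the transition state. In the furan, C1-C3 rises to a double bond, while C9-C1 and C3-C7 drop to a single bond. C5-O8 drops to a single bond as well. C7 ends up with three oxygens on it, and C5 keeps its hydrogen and its group.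

The four members differ in one place, the group on C5, which touches a reacting atom directly. The aldehydes are `[O:8]=[CH:5]C(F)F`, `CC(=O)OC[CH:5]=[O:8]`, `[O:8]=[CH:5]C1OCCO1` and `[O:8]=[CH:5]c1ncco1`, in the order difluoromethyl, acetoxymethyl, 1,3-dioxolan-2-yl, oxazol-2-yl. Read outward from C5. In the difluoromethyl member, the next carbon bears two fluorines. In the 1,3-dioxolan-2-yl member it bears two ring oxygens. In the oxazol-2-yl member it is a ring carbon between a nitrogen and an oxygen. Those three put two atoms other than carbon on the carbon next to C5. The acetoxymethyl member stands apart: the carbon next to C5 is a methylene with a single oxygen on it, and the ester carbonyl lies beyond that oxygen.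

The forecaster reasoned that the barrier would depend mainly on how strongly the group on C5 activated the aldehyde. The forecaster reasoned that the two fluorines of the difluoromethyl group would pull hardest and give the lowest barrier. The forecaster expected the oxazol-2-yl group to come next because its ring should draw electrons through conjugation with the carbonyl. The forecaster judged that the 1,3-dioxolan-2-yl group would come third because its two oxygens should pull moderately. The forecaster expected the acetoxymethyl group to pull weakest because of its lone nearby oxygen, and it expected the highest barrier there.

Now the climb itself. Unless something else is named, an energy here is an electronic energy at ωB97M-V/def2-TZVP on geometries from B3LYP-D3(BJ)/def2-SVP in the gas phase and a barrier is counted from the separated molecules. The members are compared by their exo transition states, and the endo ones are left out. The blind forecast that the barriers would rise in the order the difluoromethyl member, the oxazol-2-yl member, the 1,3-dioxolan-2-yl member and the acetoxymethyl member does not hold: in rising order of the barrier in electronic energy above the separated molecules at ωB97M-V/def2-TZVP//B3LYP-D3(BJ)/def2-SVP in the gas phase: the difluoromethyl member, 7.9 kcal/mol; the 1,3-dioxolan-2-yl member, 11.0 kcal/mol; the oxazol-2-yl member, 12.2 kcal/mol; the acetoxymethyl member, 13.5 kcal/mol. The calculation has a range of 5.6 kcal/mol between the lowest and the highest value of the barrier in electronic energy above the separated molecules at ωB97M-V/def2-TZVP//B3LYP-D3(BJ)/def2-SVP in the gas phase in the series. Beside it stands a range of 6.5 kcal/mol between the lowest and the highest value of the barrier in electronic energy above the separated molecules at B3LYP-D3(BJ)/def2-SVP in the gas phase in the series.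

Next comes the energy of the whole reaction. In the calculation, in rising order of the reaction energy in electronic energy between the separate, relaxed molecules of the two sides at ωB97M-V/def2-TZVP//B3LYP-D3(BJ)/def2-SVP in the gas phase: the difluoromethyl member, -13.1 kcal/mol; the 1,3-dioxolan-2-yl member, -10.4 kcal/mol; the acetoxymethyl member, -7.9 kcal/mol, and the oxazol-2-yl member, -7.0 kcal/mol, about the same. Does the reaction energy go along with the barrier here? Among the four members, in every pair that differs in both, the lower barrier in electronic energy above the separated molecules at ωB97M-V/def2-TZVP//B3LYP-D3(BJ)/def2-SVP in the gas phase goes with the lower reaction energy between the separate, relaxed molecules of the two sides; in one further pair the barrier differs though the reaction energy does not.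

Now the two new bonds at the transition state. For the optimised structures, in rising order of the length of C7-O8 at the transition state: the oxazol-2-yl member, 2.07 Å; the 1,3-dioxolan-2-yl member, 2.17 Å, and the acetoxymethyl member, 2.18 Å, about the same; the difluoromethyl member, 2.22 Å. And the C7-O8 distance, does it go along with the barrier? Among the four members, in four of the five pairs that differ in both, the lower barrier in electronic energy above the separated molecules at ωB97M-V/def2-TZVP//B3LYP-D3(BJ)/def2-SVP in the gas phase goes with the longer C7-O8 distance at the transition state, in the other one with the shorter; in one further pair the barrier differs though that distance does not.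

The other new bond, C9-C5, sits in the same structures. The optimised geometries have a C9-C5 distance of 1.84 Å at the transition state of the difluoromethyl member and a C9-C5 distance of 1.82 Å at the transition state of the acetoxymethyl member. The remaining two come to a C9-C5 distance of 1.83 Å at the transition state of the 1,3-dioxolan-2-yl member and a C9-C5 distance of 1.85 Å at the transition state of the oxazol-2-yl member.

The bond orders are of Wiberg's kind, in the IAO basis, at B3LYP-D3(BJ)/def2-SVP. How evenly have the two new bonds grown at that point? In rising order of the synchronicity at the transition state: the difluoromethyl member, 0.55, and the 1,3-dioxolan-2-yl member, 0.58, and the acetoxymethyl member, 0.58, about the same; the oxazol-2-yl member, 0.68. The two forming bonds have made 43% of their change in bond order on average at the transition state of the difluoromethyl member, and the two forming bonds have made 46% of their change in bond order on average at the transition state of the acetoxymethyl member. The two forming bonds have made 45% of their change in bond order on average at the transition state of the 1,3-dioxolan-2-yl member, and the two forming bonds have made 49% of their change in bond order on average at the transition state of the oxazol-2-yl member. C9-C5 is further along than C7-O8 at the transition state of the oxazol-2-yl member. The transition state is central in all four members.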